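`c1ccc([N+:7](=[CH2:9])[O-:4])cc1.FC(F)(F)[CH:3]=[CH2:6]>>FC(F)(F)[C@@H:3]1[CH2:9][N:7](c2ccccc2)[O:4][CH2:6]1`

`c1ccc([N+:7](=[CH2:9])[O-:4])cc1.C[CH:3]=[CH2:6]>>C[C@@H:3]1[CH2:9][N:7](c2ccccc2)[O:4][CH2:6]1`

The two reactions shown share their class: either one, taken from left to right as drawn, is a 1,3-dipolar cycloaddition of a nitrone to an alkene.

One group separates the two structures: the trifluoromethyl member has a trifluoromethyl group on C3 where the methyl member has a methyl group. The left-hand side of each reaction holds two separate molecules. One is the nitrone, in which the methylene carbon C9 is doubly bonded to N7, and N7 also bears a phenyl group and O4, with a positive formal charge on N7 and a negative one on O4. The other is the alkene, in which C3, the carbon bearing the changed group, is doubly bonded to the methylene carbon C6. The right-hand side of each reaction holds one molecule, an uncharged five-membered ring running from C3 through C9, N7, O4 and C6 back to C3. For both members, the right-hand side has two bonds that the left-hand side lacks: C9-C3 and O4-C6. The double bonds of the left-hand side are gone: C9-N7 drops to a single bond, and C3-C6 drops to a single bond. On each side the changed group stands directly on C3, an atom whose bonds change. On the right-hand side, C3 carries the new bond C9-C3, and its ring neighbour C6 carries the new bond O4-C6.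

Neither the kind of energy nor the level changes: each number is an electronic reaction energy at B3LYP-D3(BJ)/def2-SVP; lower means more negative or less positive, and a lower member is named only where the two differ by more than 1.0 kcal/mol; in the solvent model no structure is relaxed again: reactants and products stand as optimised in the gas phase; either member's reaction energy is a difference between the separate, relaxed molecules of the two sides: right-hand side less left-hand side. The reaction energies in the gas phase are -38.9 kcal/mol (the trifluoromethyl member) and -35.7 kcal/mol (the methyl member): a difference of 3.2 kcal/mol, and the trifluoromethyl member lies lower. In a conductor-like polarizable continuum model of toluene, -37.7 kcal/mol is computed as the reaction energy of the trifluoromethyl member, -34.4 kcal/mol as that of the methyl member: a difference of 3.3 kcal/mol, and the trifluoromethyl member lies lower. Subtracting the trifluoromethyl member's reaction energy from the methyl member's gives the energy of a formal exchange: the methyl member's reaction forwards, the trifluoromethyl member's backwards. The trifluoromethyl member's reaction energy shifts by +1.2 kcal/mol between the gas phase and the conductor-like model of toluene; the methyl member's shifts by +1.3 kcal/mol; with its sign, the difference is +3.2 kcal/mol before and +3.3 kcal/mol after the change, 0.1 kcal/mol apart. From 654 reactions of this class 542 pairs were formed and counted: the median shift of a reaction energy is 2.2 kcal/mol in size, the median change of a difference 0.4 kcal/mol; eight in ten differences change by 0.8 kcal/mol or less; a lower member can be named in the gas phase in 389 pairs: in the conductor-like model of toluene the same member is lower in 359, the other in none, and the call is too close in 30; this pair was itself counted for the class. If a further pair from the class is to be judged, take the difference in the conductor-like model of toluene to be its value in the gas phase: within 0.8 kcal/mol of that value eight times out of ten; the ranking is kept in 359 of 389 ranked pairs; for a single reaction energy the median shift is 2.2 kcal/mol: at least twice a difference's 0.4 kcal/mol; agreement between the two settings is counted; the accuracy of the continuum model is a separate matter. This pair's own difference changes by 0.1 kcal/mol between the two settings, within the rule's 0.8 kcal/mol; in the gas phase as in the conductor-like model of toluene, the lower reaction energy belongs to the trifluoromethyl member.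

How often such an estimate holds was counted on some computed cases of the class; for further cases it may hold less often.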